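The forecaster could see the two drawn structures, the named atoms, the bonds that change and the conditions of the calculation; no energy, no length and no bond order was available to it. The reaction is `[NH:1]=[CH2:9].C=[C:2]=[N:7][NH:8]O>>C=[C:2](/[N:7]=[N:8]\O)[CH2:9][NH2:1]`, and partner A is `[CH2:9]=[NH:1]`, which bears N1 and C9, and partner B is `C=[C:2]=[N:7][NH:8]O`, which bears C2, H8, N7 and N8. The changes can be read off the drawing. C9-C2 forms between the imine carbon and the central carbon of the cumulated chain. N1-H8 forms at the imine nitrogen. N8-H8 breaks at the nitrogen that also carries the hydroxyl group. The double bond C9-N1 drops to a single bond, C2-N7 drops to a single bond as well, and N8-N7 rises to a double bond. The six reacting atoms C9, N1, H8, N8, N7 and C2 can be joined into one ring, so all of this can happen in one cyclic array.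

The forecaster pictured a transfer of the ene type through that ring, with no charged intermediate. It reasoned that attack at the central carbon of the cumulated system should cost little. It thought that the hydroxyl group on N8 would weaken the bond to H8 and would support the developing azo group. The imine nitrogen was expected to accept the hydrogen readily. From these points the forecaster argued that the barrier should lie at the foot of the range it held to be usual for such heteroatom ene steps. For the hydrogen, the forecaster assumed that the breaking bond would be stretched only moderately and that the forming bond would still be the longer of the two. The forecaster judged that both the hydrogen transfer and the carbon-carbon bond formation would be under way with neither far advanced, and it guessed a central transition state.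

What does the saddle point look like? The calculation gives 2.55 Å for C9-C2 and 1.23 Å for N1-H8 and 1.34 Å for N8-H8 at the transition state, and N8-H8 at the transition state, 1.34 Å, is longer than N1-H8, 1.23 Å. The guess that the forming bond to hydrogen would still be the longer of the two does not hold. The located structure has a single imaginary frequency of 1236i cm-1. Within that mode, of the stretching of the three forming and breaking bonds in the imaginary mode, N8-H8 makes up 55%, and of the stretching of the three forming and breaking bonds in the imaginary mode, C9-C2 makes up 1%. How far has each bond come? Here by bond order is meant the Wiberg bond order in the IAO basis, by charge the IAO charge, at B3LYP-D3(BJ)/def2-SVP. On this measure N8-H8 has covered 52% of the way to its product bond order at the transition state, N1-H8 has covered 50% of the way to its product bond order, and C9-C2 has covered 18% of the way to its product bond order. Over the whole set, the three forming and breaking bonds have made 40% of their change in bond order on average. The calculation also gives a synchronicity of 0.73 at the transition state. As for the course of the path, along the path the bonds change in one stage, and along the path C9-C2 lags behind N1-H8.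

How high is the climb? For the energies, barriers are counted from the complex of the two partners; unless something else is named they are given in electronic energy, in the gas phase, at ωB97M-V/def2-TZVP//B3LYP-D3(BJ)/def2-SVP. The calculation gives a barrier of 27.1 kcal/mol in electronic energy above the complex of the two partners at ωB97M-V/def2-TZVP//B3LYP-D3(BJ)/def2-SVP in the gas phase. Beyond the saddle point it gives a reaction energy of -35.4 kcal/mol in electronic energy between the minima at the two ends of the path at ωB97M-V/def2-TZVP//B3LYP-D3(BJ)/def2-SVP in the gas phase.

The guesses can now be taken one by one. On the energy, the blind forecast of 20.0 kcal/mol for the barrier in electronic energy above the complex of the two partners at ωB97M-V/def2-TZVP//B3LYP-D3(BJ)/def2-SVP in the gas phase came out 7.1 kcal/mol too low. On the forming bond to hydrogen, the blind forecast of 1.35 Å for N1-H8 at the transition state came out 0.12 Å too long, which counts as a hit. On the breaking bond to hydrogen, the forecast of 1.20 Å for N8-H8 came out 0.14 Å too short, which counts as a hit. On the place of the saddle point along the path, the blind forecast that the transition state would be central holds: the saddle point is central.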